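Let us begin with what the forecaster could see and what was hidden from it. It had the two drawn molecules, the list of bonds that change, the method and the medium. It had no length, no energy and no bond order from the calculation. On the board we write the reaction as `Br[C:5]#[N+:9][O-:6].CC(C)(C)/[CH:8]=[CH:7]/[N+](=O)[O-]>>CC(C)(C)[C@H:8]1[O:6][N:9]=[C:5](Br)[C@@H:7]1[N+](=O)[O-]`. To fix the names, partner A is `[O-:6][N+:9]#[C:5]Br`, which bears C5, O6 and N9, and partner B is `CC(C)(C)/[CH:8]=[CH:7]/[N+](=O)[O-]`, which bears C7 and C8. Reading the drawing, C5 bears the bromine and sits at one end of the three-atom unit C5, N9, O6. On the alkene, C7 bears the nitro group and C8 bears the tert-butyl group. C5-C7 forms and O6-C8 forms, so a five-membered ring with one oxygen and one nitrogen stands in the product.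

Now the forecast. The forecaster reasoned that the nitro group would pull down the empty orbital of the alkene, so that the filled orbital of the three-atom unit should be the one that matters. It expected electron flow from C5 toward C7 to run ahead of closure at O6. The carbon-carbon distance at the saddle point should therefore be the shorter of the two, and the carbon-oxygen distance was expected to be the longer. The forecaster thought that the tert-butyl group on C8 would stretch the oxygen approach further. For the barrier, the forecaster judged both partners to be reactive, and it expected an easy climb from the complex. The forecaster argued that a strongly exothermic reaction should have an early transition state, with both new bonds expected to stand beyond their final lengths.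

We turn to the geometry of the saddle point, where the reacting atoms form a ring of five atoms. For the carbon-carbon contact the optimised structure has a C5-C7 distance of 2.27 Å at the transition state. The forecast of 2.15 Å for C5-C7 was 0.12 Å too short, which counts as a hit. At the other end of the ring the calculation finds an O6-C8 distance of 2.30 Å. On this oxygen contact, the forecast of 2.45 Å for O6-C8 was 0.15 Å too long, which counts as a hit. For scale, we note beside them a C5-C7 distance of 1.50 Å at the product end of the path and an O6-C8 distance of 1.46 Å.

How far have the two bonds come? A word on definitions before we answer: the charges are IAO charges and the bond orders are of Wiberg's kind, in the IAO basis, at B3LYP-D3(BJ)/def2-SVP. With that settled, C5-C7 has covered 25% of the way to its product bond order at the transition state, and O6-C8 has covered 24% of the way to its product bond order. As for where the saddle point lies on the path, the blind forecast that the transition state would be early holds: this is an early transition state.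

What remains is the height of the climb. Our convention goes on the board once: what follows is electronic energy at ωB97M-V/def2-TZVP on geometries from B3LYP-D3(BJ)/def2-SVP in the gas phase wherever nothing else is named, with each barrier counted from the complex of the two partners. The end of the path is marked by a -49.0 kcal/mol reaction energy in electronic energy between the minima at the two ends of the path at ωB97M-V/def2-TZVP//B3LYP-D3(BJ)/def2-SVP in the gas phase. For the climb itself we obtain a barrier in electronic energy above the complex of the two partners at ωB97M-V/def2-TZVP//B3LYP-D3(BJ)/def2-SVP in the gas phase that comes to 15.2 kcal/mol. Set against that number, the blind forecast of 11.0 kcal/mol for the barrier in electronic energy above the complex of the two partners at ωB97M-V/def2-TZVP//B3LYP-D3(BJ)/def2-SVP in the gas phase was 4.2 kcal/mol too low.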